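`FC(F)/[N:5]=[CH:3]/[O:6][c:2]1ccccc1>>FC(F)[N:5]([CH:3]=[O:6])[c:2]1ccccc1`

`Fc1ccccc1/[N:5]=[CH:3]/[O:6][c:2]1ccccc1>>Fc1ccccc1[N:5]([CH:3]=[O:6])[c:2]1ccccc1`

As drawn, from left to right, either reaction is a Chapman rearrangement.

The single change between the two structures is the group on N5: the difluoromethyl member carries there a carbon bearing two fluorine atoms and one hydrogen, and the 2-fluorophenyl member carries a benzene ring with a fluorine atom on the ring carbon next to the one bonded to N5. The rest of the two reactants is the same. Each is an imidate: C3 bears one hydrogen, a double bond to N5 and a single bond to O6, and O6 is bonded to C2, a carbon of an unsubstituted phenyl ring. In both reactions this phenyl ring changes its point of attachment from oxygen to nitrogen. The C2-N5 bond forms and the C2-O6 bond breaks. In the same step, C3-N5 drops to a single bond and O6-C3 rises to a double bond. The group that differs stands on N5, an atom that gains a bond in the reaction, and its own link to N5 is drawn single on both sides. The fluorine atoms of the difluoromethyl member lie two bonds from N5, and the fluorine atom of the 2-fluorophenyl member lies three bonds from it. The product of the difluoromethyl member is a formamide whose nitrogen carries the difluoromethyl group and the phenyl ring; the product of the 2-fluorophenyl member is a formamide whose nitrogen carries the 2-fluorophenyl ring and the phenyl ring.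

The barriers are given at B3LYP-D3(BJ)/def2-SVP, in the gas phase, all of them; at 1.0 kcal/mol or less a gap counts as too close to call; the geometries come from B3LYP-D3(BJ)/def2-SVP for both kinds of energy, the harmonic frequencies from the same level; a barrier means, for both members, the height above the reactant at its lowest located minimum; a zero-point-corrected energy holds the electronic energy and the zero-point energy of the harmonic vibrations.

For the difluoromethyl member the barrier in electronic energy is 47.8 kcal/mol, for the 2-fluorophenyl member it is 43.1 kcal/mol, a gap of 4.7 kcal/mol with the 2-fluorophenyl member as the lower.

In the zero-point-corrected energy, the difluoromethyl member has a barrier of 45.9 kcal/mol and the 2-fluorophenyl member one of 41.4 kcal/mol: the two lie 4.5 kcal/mol apart, and the 2-fluorophenyl member has the lower barrier.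

The barriers move by -1.9 kcal/mol for the difluoromethyl member and by -1.7 kcal/mol for the 2-fluorophenyl member between electronic energy and the zero-point-corrected energy: the gap (the 2-fluorophenyl member's barrier less the difluoromethyl member's) goes from -4.7 kcal/mol to -4.5 kcal/mol and so moves by 0.2 kcal/mol.

Across 178 counted pairs of 132 reactions in this class, a single barrier moves by a median of 1.6 kcal/mol, the gap of a pair by a median of 0.2 kcal/mol, signs left aside; eight of ten gaps stay within 0.3 kcal/mol; the order that is called in electronic energy, in 99 pairs, stands in the zero-point-corrected energy in 86, is turned round in none and is too close to call in 13; the count takes in this pair too.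

As for a further pair of this class, what the gap is in electronic energy serves as the estimate in the zero-point-corrected energy, and eight of ten stay within 0.3 kcal/mol of that; against a gap's 0.2 kcal/mol, a barrier's own median move is 1.6 kcal/mol: twice as much or more; these numbers leave aside how near the harmonic treatment comes to the truth.

This pair's gap moves by 0.2 kcal/mol, within the allowance of 0.3 kcal/mol; the order of the two holds, with the 2-fluorophenyl member the lower in electronic energy as in the zero-point-corrected energy.

How often such an estimate holds was counted on some computed cases of the class; for further cases it may hold less often.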